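`C[N:3]=[C:8]=NCc1ccccc1.C[C:6](=[O:9])[OH:1]`

The central carbon of the carbodiimide, C8, has a nitrogen on each side and is double-bonded to both: N3 carries a methyl group, and the other nitrogen carries a benzyl group. Its partner is acetic acid, in which C6 bears a methyl group, the doubly bonded oxygen O9 and the hydroxyl oxygen O1, and O1 holds H1. The reaction as drawn is `C[N:3]=[C:8]=NCc1ccccc1.C[C:6](=[O:9])[OH:1]>>C[NH:3]/[C:8](=N/Cc1ccccc1)[O:9][C:6](C)=[O:1]`. As drawn, from left to right, this step is an addition of a carboxylic acid to a carbodiimide over a ring of six, giving the O-acylisourea.

The two molecules on the left become one molecule on the right, with every atom of both kept. That product has two new bonds, N3-H1 and C8-O9, and one bond is gone, O1-H1. H1 passes from O1 to N3, and N3 now carries its methyl group, the former H1 and C8. N3-C8 drops to a single bond. At the acid end, O9-C6 drops to a single bond and C6-O1 rises to a double bond. The two oxygens of the acid have swapped jobs: O1, the hydroxyl oxygen on the left, is the carbonyl oxygen of an acetyl group on the right, while O9, the carbonyl oxygen on the left, is the link between C6 and C8. In the product, C8 bears three neighbours: N3, O9 and the nitrogen with the benzyl group, to which it is double-bonded. The product has no hydroxyl group; its one hydrogen on a heteroatom is the former H1 on N3.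

By reaction energy is meant the difference between the separate, relaxed molecules of the two sides; the geometries come from B3LYP-D3(BJ)/def2-SVP and stay the same at both levels; all energies are electronic energies in the gas phase. The reaction energy of this step is -19.9 kcal/mol at M06-2X/def2-TZVP, -20.8 kcal/mol at ωB97M-V/def2-TZVP, a shift of -0.9 kcal/mol. Within the class, over 49 counted steps, the same change of level shifts the reaction energy by -1.0 kcal/mol in the median, by -1.3 kcal/mol to -0.8 kcal/mol in eight of ten; this step, one of those counted, lies inside that span. For a further step of this class, take 1.0 kcal/mol off its reaction energy at M06-2X/def2-TZVP to estimate the one at ωB97M-V/def2-TZVP, usually to within 0.3 kcal/mol, that span's farthest reach from its median; the margin tells how well the one level can stand in for the other in this class, not how accurate either is. Applied to this step, the rule turns -19.9 kcal/mol into -20.9 kcal/mol (less 1.0 kcal/mol); the value computed at ωB97M-V/def2-TZVP is -20.8 kcal/mol, a gap of 0.1 kcal/mol, inside the margin.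

How often such an estimate holds was counted on some computed cases of the class; for further cases it may hold less often.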